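`CO[C:2]([O:7][CH2:1][C:4](c1ccccc1Cl)=[CH2:9])=[S:5]>>CO[C:2](=[O:7])[S:5][CH2:9][C:4](c1ccccc1Cl)=[CH2:1]`

`CO[C:2]([O:7][CH2:1][C:4](c1cccc(F)c1)=[CH2:9])=[S:5]>>CO[C:2](=[O:7])[S:5][CH2:9][C:4](c1cccc(F)c1)=[CH2:1]`

The pair shown is made of two reactions of a single class: each time, from left to right as drawn, a [3,3] rearrangement of an O-allylic thiono compound to the S-allylic thiolo compound, drawn as one step.

Both reactions involve the same six labelled atoms, S5, C2, O7, C1, C4 and C9, and the same methoxy group on C2. The left-hand side of each is the thiono compound: O7 links C2 to the methylene carbon C1, C1 is attached to C4, and S5 is bonded to C2 alone. The right-hand side of each is the thiolo compound: S5 links C2 to the methylene carbon C9, C9 is attached to C4, and O7 is bonded to C2 alone. The right-hand side has the S5-C9 bond, absent on the left-hand side, and the O7-C1 bond is gone. C2-O7 and C1-C4 are double bonds on the right-hand side and single bonds on the left-hand side; S5-C2 and C4-C9 are double bonds on the left-hand side and single bonds on the right-hand side.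

The one group that is changed is the aryl group on C4. The 2-chlorophenyl member has chlorine on the ring carbon adjacent to the point of attachment; the 3-fluorophenyl member has fluorine on a ring carbon with one ring carbon between it and the point of attachment. On both sides of each reaction the aryl group is bonded directly to C4, an atom whose bonds change, and the halogen stands further off, on the ring.

The four reaction energies are computed at B3LYP-D3(BJ)/def2-SVP for the gas phase; which member has the lower, that is the more negative, reaction energy is said only for differences above 1.0 kcal/mol; neither kind of energy has structures of its own: structures and harmonic frequencies are those of B3LYP-D3(BJ)/def2-SVP; one definition serves both members: right-hand side less left-hand side, taken between the reactant and the product, each at its lowest located minimum; in the zero-point-corrected energy each molecule's electronic energy is raised by the zero-point energy of its harmonic vibrations.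

In electronic energy, -16.8 kcal/mol is computed as the reaction energy of the 2-chlorophenyl member, -15.1 kcal/mol as that of the 3-fluorophenyl member: the 2-chlorophenyl member is lower in reaction energy by 1.7 kcal/mol.

The 2-chlorophenyl member has a reaction energy of -17.7 kcal/mol in the zero-point-corrected energy, the 3-fluorophenyl member one of -16.0 kcal/mol; the 2-chlorophenyl member's reaction energy is the lower of the two, by 1.7 kcal/mol.

The difference, the 3-fluorophenyl member's reaction energy less the 2-chlorophenyl member's, is itself a reaction energy: that of a formal exchange, the 3-fluorophenyl member's reaction run forwards and the 2-chlorophenyl member's run backwards.

Between electronic energy and the zero-point-corrected energy the shifts in reaction energy are -0.9 kcal/mol for the 2-chlorophenyl member, -0.9 kcal/mol for the 3-fluorophenyl member: the difference stays at +1.7 kcal/mol, the same to the tenth.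

Within the class (155 counted pairs from 135 reactions), a reaction energy shifts by 0.9 kcal/mol in the median, a difference by 0.1 kcal/mol (sizes only); eight in ten differences change by 0.2 kcal/mol at most; a lower member is named in electronic energy in 72 pairs; in the zero-point-corrected energy that member stays lower in 68, gives way in none, and the call is too close in 4; this pair is one of the pairs counted for the class.

In the case of one more pair from this class, the difference in electronic energy is kept as the estimate in the zero-point-corrected energy, with 0.2 kcal/mol either way covering eight cases out of ten; in 68 of the 72 ranked pairs the lower member stays the same; single reaction energies are shifted at least twice as much, 0.9 kcal/mol against 0.1 kcal/mol in the median; agreement between the two settings is counted; the accuracy of the harmonic treatment is a separate matter.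

The rule holds exactly here: the difference is the same to the tenth at both settings; the 2-chlorophenyl member stays the lower member, in electronic energy and in the zero-point-corrected energy.

How often such an estimate holds was counted on some computed cases of the class; for further cases it may hold less often.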